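Exam question: trace the step `O=[C:6]=[C:4](F)F.CC(=O)[C:3]#[C:8][Si](C)(C)C>>CC(=O)[C:3]1=[C:8]([Si](C)(C)C)[C:4](F)(F)[C:6]1=O` from the drawn structures to its transition state, its barrier and its end point.

Two bonds have to form, C4-C8 and C6-C3, and the drawing shows no bond that breaks outright: C4-C6 is double on the left and single on the right, while C3-C8 is triple on the left and double on the right. The step drawn here, read from left to right, is a [2+2] cycloaddition of a ketene with an alkyne to a cyclobutenone. Partner A is `O=[C:6]=[C:4](F)F`, which bears C4 and C6, and partner B is `CC(=O)[C:3]#[C:8][Si](C)(C)C`, which bears C3 and C8. The groups next to the reacting atoms can be read off directly. C4 carries two fluorine atoms and C6 carries the oxygen. C3 carries the acetyl group and C8 carries the trimethylsilyl group. The product holds a four-membered ring. This leaves three questions open. Do the two new bonds form at one pace? Is there an intermediate between them? Which partner gives electrons?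

The geometry comes next. The saddle point shows lengths of 2.72 Å for C4-C8 and 2.00 Å for C6-C3 at the transition state. For comparison, the product has a C4-C8 distance of 1.53 Å at the product end of the path and a C6-C3 distance of 1.50 Å. The bond orders are of Wiberg's kind, in the IAO basis and the charges are IAO charges, at B3LYP-D3(BJ)/def2-SVP. The saddle point then carries C4-C8 with a bond order of 0.08 at the transition state and C6-C3 with a bond order of 0.31. The multiple bonds of the two partners stand at C4-C6 with a bond order of 1.48 and C3-C8 with a bond order of 2.40. How far has each new bond come? C4-C8 has made 9% of its change in bond order, and C6-C3 has made 30% of its change in bond order. Along the path C4-C8 lags behind C6-C3. The path runs in two stages through a single transition state, with no minimum between them. Where does this structure lie between reactant and product? The transition state is early.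

For the direction of electron flow, the frontier orbitals of the two partners are the place to look. The gap from the HOMO of partner A to the LUMO of partner B at B3LYP-D3(BJ)/def2-SVP, 4.9 eV, is larger than the gap from the HOMO of partner B to the LUMO of partner A at B3LYP-D3(BJ)/def2-SVP, 4.4 eV. The atoms of the C6-C3 contact can then be compared along the path. The reactant end holds C6 with a charge of 0.33 e at the reactant end of the path and C3 with a charge of -0.07 e. The saddle point holds C6 with a charge of 0.27 e at the transition state and C3 with a charge of -0.03 e.

Energies are the last part of the answer. For these, the level is ωB97M-V/def2-TZVP//B3LYP-D3(BJ)/def2-SVP in the gas phase, the energies are given in electronic energy and a barrier is counted from the complex of the two partners, unless something else is named. What does it cost to bend each partner into its shape at the saddle point? The electronic distortion energy of partner B at B3LYP-D3(BJ)/def2-SVP in the gas phase, 2.1 kcal/mol, is smaller than that of partner A, 15.4 kcal/mol. Against that cost stands an electronic interaction energy of -18.9 kcal/mol between the two distorted partners at the transition state at B3LYP-D3(BJ)/def2-SVP in the gas phase. How high is the step? The calculation finds a 7.9 kcal/mol barrier at ωB97M-V/def2-TZVP//B3LYP-D3(BJ)/def2-SVP in the gas phase, in electronic energy, above the complex of the two partners. Where does the step end? The path closes with a reaction energy of -65.2 kcal/mol at ωB97M-V/def2-TZVP//B3LYP-D3(BJ)/def2-SVP in the gas phase, in electronic energy, between the minima at the two ends of the path.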